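The question is how high the barrier of this step is, and from what that number is counted. Two bonds have to be made in `COC(=O)[c:6]1[n:2][n:4][cH:1][n:3][n:10]1.CS[C:8]#[C:5]C>>COC(=O)[C@:6]12[N:2]=[N:4][C@H:1]([N:3]=[N:10]1)[C:5](C)=[C:8]2SC`: C6-C8 and C1-C5. No bond breaks as drawn. C6 and C1 stand opposite each other in the six-membered ring of `COC(=O)[c:6]1[n:2][n:4][cH:1][n:3][n:10]1`; C6 carries the ester group and C1 a hydrogen. In `C[C:5]#[C:8]SC`, C8 carries the methylthio group and C5 the methyl group. C8-C5 goes from a triple to a double bond. C6-N10, C6-N2, N3-C1 and N4-C1 drop to single bonds, while N10-N3 and N2-N4 rise to double bonds. In `COC(=O)[C@:6]12[N:2]=[N:4][C@H:1]([N:3]=[N:10]1)[C:5](C)=[C:8]2SC`, C6 and C1 are bridgeheads, linked by the three pairs N2-N4, N10-N3 and C8-C5. The step drawn here, read from left to right, is a Diels-Alder reaction of an azine with an alkyne.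

How high is the saddle point between these two ends? Which kind of energy is being quoted, and where does the count begin? Unless the sentence names something else, read every energy as electronic energy at ωB97M-V/def2-TZVP on geometries from B3LYP-D3(BJ)/def2-SVP in the gas phase and every barrier as measured from the separated molecules. On that footing the calculation gives a barrier of 13.5 kcal/mol above the separated molecules, in electronic energy at ωB97M-V/def2-TZVP//B3LYP-D3(BJ)/def2-SVP in the gas phase.

Zero-point energy is the vibrational energy that a molecule retains in its lowest vibrational state. Next comes a barrier of 14.8 kcal/mol above the separated molecules, in electronic energy with zero-point energy at ωB97M-V/def2-TZVP//B3LYP-D3(BJ)/def2-SVP in the gas phase. The step to enthalpy brings a barrier of 14.0 kcal/mol above the separated molecules, in enthalpy at ωB97M-V/def2-TZVP//B3LYP-D3(BJ)/def2-SVP in the gas phase. Free energy then gives a barrier of 30.3 kcal/mol above the separated molecules, in free energy (harmonic, 1 atm) at ωB97M-V/def2-TZVP//B3LYP-D3(BJ)/def2-SVP in the gas phase. A different treatment of the low modes gives a barrier of 29.9 kcal/mol above the separated molecules, in free energy (low modes after Grimme, 1 atm) at ωB97M-V/def2-TZVP//B3LYP-D3(BJ)/def2-SVP in the gas phase. With the standard state changed, the harmonic treatment gives a barrier of 28.4 kcal/mol above the separated molecules, in free energy (harmonic, 1 M) at ωB97M-V/def2-TZVP//B3LYP-D3(BJ)/def2-SVP in the gas phase, and the low-mode treatment gives a barrier of 28.0 kcal/mol above the separated molecules, in free energy (low modes after Grimme, 1 M) at ωB97M-V/def2-TZVP//B3LYP-D3(BJ)/def2-SVP in the gas phase.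

All of these count from the separated molecules. The two molecules also form a complex at the reactant end of the path, and that minimum is a second starting point. Counted from there, the saddle point stands at a barrier of 22.4 kcal/mol above the complex of the two partners, in electronic energy at ωB97M-V/def2-TZVP//B3LYP-D3(BJ)/def2-SVP in the gas phase. The same starting point gives a barrier of 25.2 kcal/mol above the complex of the two partners, in free energy (harmonic, 1 M) at ωB97M-V/def2-TZVP//B3LYP-D3(BJ)/def2-SVP in the gas phase. How far apart do the two zeros lie? Counted from the complex of the two partners the barrier in electronic energy at B3LYP-D3(BJ)/def2-SVP in the gas phase is 12.4 kcal/mol higher than counted from the separated molecules. The depth of the complex is no sharp number here: in a double-zeta basis close partners borrow each other's basis functions, and that lowers both the complex and the transition state by a few kcal/mol against the separated molecules.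

Where does the step lead? The path has a reaction energy of -33.7 kcal/mol between the minima at the two ends of the path, in electronic energy at ωB97M-V/def2-TZVP//B3LYP-D3(BJ)/def2-SVP in the gas phase. The same path has a reaction energy of -30.8 kcal/mol between the minima at the two ends of the path, in electronic energy at B3LYP-D3(BJ)/def2-SVP in the gas phase.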